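Two bonds have to be made in `COC(=O)[C:3](C)=[N+:6]=[N-:2].COC[C:7](C)=[S:1]>>COC[C@:7]1(C)[N:2]=[N:6][C@:3](C)(C(=O)OC)[S:1]1`: C3-S1 and N2-C7. C3 carries a methyl group and the ester group, and C7 carries a methyl group and a methoxymethyl group. No bond is drawn as breaking outright. C3-N6 drops to a single bond, and S1-C7 drops to a single bond. The formal charges on N6 and N2 are gone in the drawn product. S1 is joined to C3 and N2 to C7, so a ring of five atoms closes.

The step drawn here, read from left to right, is a 1,3-dipolar cycloaddition of a diazo compound to a thiocarbonyl group.

Where do the structures of this step come from? The saddle point and the minima on both sides were optimised at B3LYP-D3(BJ)/def2-SVP, in the gas phase, and every other level named here is a single point on those structures. Three questions are open: how high is the saddle point, how high does it stand above the complex of the two partners, and how far does the number differ from level to level?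

How high, then, is the step at the level of its own geometry? The setting, unless another is named: electronic energy, B3LYP-D3(BJ)/def2-SVP, the gas phase, with a barrier measured from the separated molecules. The calculation finds a barrier of 1.6 kcal/mol in electronic energy above the separated molecules at B3LYP-D3(BJ)/def2-SVP in the gas phase. Beside it stands a reaction energy that comes to -25.8 kcal/mol in electronic energy between the separate, relaxed molecules of the two sides at B3LYP-D3(BJ)/def2-SVP in the gas phase.

The separated molecules are one starting point, and the complex of the two partners is another. How high does the saddle point stand above that complex? The step has a barrier of 9.9 kcal/mol in electronic energy above the complex of the two partners at B3LYP-D3(BJ)/def2-SVP in the gas phase. Counted from the complex of the two partners the barrier in electronic energy at B3LYP-D3(BJ)/def2-SVP in the gas phase is 8.3 kcal/mol higher than counted from the separated molecules. The depth of the complex is no sharp number here: in a double-zeta basis close partners borrow each other's basis functions, and that lowers both the complex and the transition state by a few kcal/mol against the separated molecules.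

Now the other levels, one after another. What does the first single point give? In the calculation the step has a barrier of 12.1 kcal/mol in electronic energy above the separated molecules at B3LYP/6-31G(d)//B3LYP-D3(BJ)/def2-SVP in the gas phase. Beside it stands a reaction energy that comes to -17.1 kcal/mol in electronic energy between the separate, relaxed molecules of the two sides at B3LYP/6-31G(d)//B3LYP-D3(BJ)/def2-SVP in the gas phase. Set against B3LYP-D3(BJ)/def2-SVP, B3LYP/6-31G(d)//B3LYP-D3(BJ)/def2-SVP raises the barrier, counted from the separated molecules, by 10.5 kcal/mol; both barriers are in electronic energy in the gas phase.

One single point remains. What does it give? Here the step has a barrier of 2.3 kcal/mol in electronic energy above the separated molecules at B3LYP-D3(BJ)/6-31G(d)//B3LYP-D3(BJ)/def2-SVP in the gas phase. Beside it stands a reaction energy that comes to -26.8 kcal/mol in electronic energy between the separate, relaxed molecules of the two sides at B3LYP-D3(BJ)/6-31G(d)//B3LYP-D3(BJ)/def2-SVP in the gas phase. Set against B3LYP-D3(BJ)/def2-SVP, B3LYP-D3(BJ)/6-31G(d)//B3LYP-D3(BJ)/def2-SVP moves the barrier, counted from the separated molecules, by 0.7 kcal/mol: the two values count as about the same; both barriers are in electronic energy in the gas phase.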